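Read as drawn, `[CH:8]#[N+:9][NH-:7].CCC/[CH:5]=[CH:3]\C>>CCC[C@H:5]1[NH:7][N:9]=[CH:8][C@H:3]1C` places a propyl group on C5 and a methyl group on C3, the two carbons of the alkene. On the other partner, C8 and N7 stand at the two ends of a three-atom chain and each carries one hydrogen, while the central N9 carries none. N9 bears a formal positive charge and N7 a formal negative charge.

The step drawn here, read from left to right, is a 1,3-dipolar cycloaddition of a nitrile imine to an alkene.

Two bonds form, C8-C3 and N7-C5, while C3-C5 drops to a single bond and C8-N9 drops from a triple to a double bond. In the product, C5, N7, N9, C8 and C3 make up a five-membered ring, with the propyl group on C5 and the methyl group on C3. The saddle point and the minima on both sides were optimised at B3LYP-D3(BJ)/def2-SVP, and at the saddle point the reacting atoms form a ring of five atoms. Each other level discussed here is a single point on those structures. How high is the barrier on them? And how far do the numbers differ from level to level?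

The setting, unless another is named: electronic energy, B3LYP-D3(BJ)/def2-SVP, the gas phase, with a barrier measured from the separated molecules. On this footing the calculation gives a barrier that comes to 6.1 kcal/mol above the separated molecules, in electronic energy at B3LYP-D3(BJ)/def2-SVP in the gas phase.

A single point with the basis set changed alone yields a barrier that comes to 8.2 kcal/mol above the separated molecules, in electronic energy at B3LYP-D3(BJ)/def2-TZVP//B3LYP-D3(BJ)/def2-SVP in the gas phase. A second functional on that same basis set yields a barrier that comes to 7.4 kcal/mol above the separated molecules, in electronic energy at PBE0-D3(BJ)/def2-TZVP//B3LYP-D3(BJ)/def2-SVP in the gas phase. A third functional, paired with a basis set of its own, comes out as a barrier that comes to 8.2 kcal/mol above the separated molecules, in electronic energy at M06-2X/6-311+G(d,p)//B3LYP-D3(BJ)/def2-SVP in the gas phase. On the basis set of the optimisation, a fourth functional yields a barrier that comes to 8.9 kcal/mol above the separated molecules, in electronic energy at ωB97X-D/def2-SVP//B3LYP-D3(BJ)/def2-SVP in the gas phase.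

Now the reaction energies, taken in the same order of levels. The level of the optimisation assigns the step a -62.2 kcal/mol reaction energy between the separate, relaxed molecules of the two sides, in electronic energy at B3LYP-D3(BJ)/def2-SVP in the gas phase. With the basis set changed alone, the step has a -56.4 kcal/mol reaction energy between the separate, relaxed molecules of the two sides, in electronic energy at B3LYP-D3(BJ)/def2-TZVP//B3LYP-D3(BJ)/def2-SVP in the gas phase. The second functional assigns a -67.0 kcal/mol reaction energy between the separate, relaxed molecules of the two sides, in electronic energy at PBE0-D3(BJ)/def2-TZVP//B3LYP-D3(BJ)/def2-SVP in the gas phase. The third assigns a -68.3 kcal/mol reaction energy between the separate, relaxed molecules of the two sides, in electronic energy at M06-2X/6-311+G(d,p)//B3LYP-D3(BJ)/def2-SVP in the gas phase. The fourth assigns a -71.1 kcal/mol reaction energy between the separate, relaxed molecules of the two sides, in electronic energy at ωB97X-D/def2-SVP//B3LYP-D3(BJ)/def2-SVP in the gas phase.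

How far does each barrier stand from the value at the level of the optimisation? For the change of basis set, going from B3LYP-D3(BJ)/def2-SVP to B3LYP-D3(BJ)/def2-TZVP//B3LYP-D3(BJ)/def2-SVP, in electronic energy in the gas phase, raises the barrier, counted from the separated molecules, by 2.1 kcal/mol. For the second functional, going from B3LYP-D3(BJ)/def2-SVP to PBE0-D3(BJ)/def2-TZVP//B3LYP-D3(BJ)/def2-SVP, in electronic energy in the gas phase, raises the barrier, counted from the separated molecules, by 1.3 kcal/mol. For the third, going from B3LYP-D3(BJ)/def2-SVP to M06-2X/6-311+G(d,p)//B3LYP-D3(BJ)/def2-SVP, in electronic energy in the gas phase, raises the barrier, counted from the separated molecules, by 2.1 kcal/mol. For the fourth, going from B3LYP-D3(BJ)/def2-SVP to ωB97X-D/def2-SVP//B3LYP-D3(BJ)/def2-SVP, in electronic energy in the gas phase, raises the barrier, counted from the separated molecules, by 2.8 kcal/mol.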